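Let us put `C=[C:3]=[C:2](C)[C:7](C)(N)[O:9]O` on the board and read what sits around the reacting atoms. C7 carries a methyl group, an amino group and the hydroperoxy oxygen O9. Next to it stands C2, which bears a methyl group and is one end of the allene. C3 is the central allene carbon, joined on its other side to a terminal methylene end. O9 carries the hydroxyl part of the hydroperoxy group and keeps it throughout.

Now the product, `C=[C:3]([O:9]O)/[C:2](C)=[C:7](\C)N`. The hydroperoxy group has moved across: the C7-O9 bond breaks and the C3-O9 bond forms. In the drawing C3-C2 drops to a single bond and C2-C7 rises to a double bond, while the methylene end keeps its double bond to C3. The amino group now stands on a doubly bonded carbon. At the saddle point the reacting atoms C3, C2, C7 and O9 form a ring of four atoms.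

We have one set of geometries, optimised at B3LYP-D3(BJ)/def2-SVP; every other level is a single point on the saddle point and on the minima at both sides. What we ask is plain. How high is the barrier for this shift of O9, and how does the number move when the level changes?

A word on conventions before any energy goes on the board: what follows is electronic energy at B3LYP-D3(BJ)/def2-SVP in the gas phase wherever nothing else is named, with each barrier counted from the minimum at the reactant end of the path.

For the climb itself the calculation gives a barrier of 36.3 kcal/mol in electronic energy above the minimum at the reactant end of the path at B3LYP-D3(BJ)/def2-SVP in the gas phase. Across the whole step it gives a reaction energy of -15.9 kcal/mol in electronic energy between the minima at the two ends of the path at B3LYP-D3(BJ)/def2-SVP in the gas phase.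

We take away the dispersion correction and keep everything else, and the calculation gives a barrier of 36.8 kcal/mol in electronic energy above the minimum at the reactant end of the path at B3LYP/def2-SVP//B3LYP-D3(BJ)/def2-SVP in the gas phase. As for that term, at B3LYP-D3(BJ)/def2-SVP, in electronic energy, the D3(BJ) dispersion term moves the barrier, counted from the minimum at the reactant end of the path, by 0.4 kcal/mol, which counts as about the same. For the two ends it gives a reaction energy of -15.7 kcal/mol in electronic energy between the minima at the two ends of the path at B3LYP/def2-SVP//B3LYP-D3(BJ)/def2-SVP in the gas phase.

Then we turn to the third level on our board, where the calculation gives a barrier of 41.9 kcal/mol in electronic energy above the minimum at the reactant end of the path at ωB97M-V/def2-TZVP//B3LYP-D3(BJ)/def2-SVP in the gas phase. The two ends come out with a reaction energy of -12.9 kcal/mol in electronic energy between the minima at the two ends of the path at ωB97M-V/def2-TZVP//B3LYP-D3(BJ)/def2-SVP in the gas phase. How does this barrier stand against the one we started from? According to the calculation, going from B3LYP-D3(BJ)/def2-SVP to ωB97M-V/def2-TZVP//B3LYP-D3(BJ)/def2-SVP, in electronic energy in the gas phase, raises the barrier, counted from the minimum at the reactant end of the path, by 5.5 kcal/mol.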